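Start with what is drawn. The acid `C[C:6](=O)[OH:1]` carries on its acyl carbon C6 a methyl group, a doubly bonded oxygen and the hydroxyl oxygen O1. The alkane `C[CH2:3]C` offers its middle carbon C3, which bears two methyl groups and the hydrogen H3. The products are the ketone `C[C:6](=O)[CH:3](C)C` and water, `[OH2:1]`. Four bonds are involved: C3-C6 forms, H3-O1 forms, C3-H3 breaks and C6-O1 breaks. The four reacting atoms close a ring of four atoms at the transition state. The whole step, with labels, is `C[C:6](=O)[OH:1].C[CH2:3]C>>C[C:6](=O)[CH:3](C)C.[OH2:1]`.

What would one make of this from the drawings alone? The forecaster reasoned that everything passes through a single transition state, so the path should run without a pause. The forecaster judged both partners to be poor at the job. It reasoned that the alkane's bond to hydrogen would be hard to break, and that the hydroxyl group should leave unwillingly unless it picks up a proton. That proton could only be H3 itself, in the forecaster's view. The forecaster thought the two methyl groups on C3 might help somewhat as H3 departs. With no catalyst, the forecaster expected a very costly climb. On the sequence, the forecaster argued that the hydrogen transfer should come first, and that the carbon-carbon bond would close last. The forecaster pictured a saddle point that should come late, with water almost free and the carbon-carbon bond still closing.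

Now to the calculation, beginning with two conventions. On the energies, what follows is electronic energy at B3LYP-D3(BJ)/def2-SVP in the gas phase wherever nothing else is named, with each barrier counted from the complex of the two partners. On the bonds, the bond orders are of Wiberg's kind, in the IAO basis.

Follow the path from the reactant end and look at where the four ring atoms stand. 2% into the stretch of the path in which the bonds change, the electronic energy at B3LYP-D3(BJ)/def2-SVP in the gas phase stands at 24.9 kcal/mol above the complex of the two partners; C3-C6 is 2.55 Å long (bond order 0.02), H3-O1 is 1.81 Å long (0.02), C3-H3 is 1.05 Å long (0.86), C6-O1 is 1.39 Å long (0.99).

The next thing to ask is where the top lies; in the computed path, the transition state lies at 53% of the stretch of the path in which the bonds change. At that top the climb comes out as a barrier of 78.5 kcal/mol in electronic energy above the complex of the two partners at B3LYP-D3(BJ)/def2-SVP in the gas phase. A single-point check on the same geometry gives a barrier of 80.8 kcal/mol in electronic energy above the complex of the two partners at ωB97M-V/def2-TZVP//B3LYP-D3(BJ)/def2-SVP in the gas phase. Regarding the height, the blind forecast of 78.0 kcal/mol for the barrier in electronic energy above the complex of the two partners at B3LYP-D3(BJ)/def2-SVP in the gas phase came out 0.5 kcal/mol too low, which counts as a hit.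

Beyond the top, look at the water fragment and at the contact between the two carbons. 74% into the stretch of the path in which the bonds change, the electronic energy at B3LYP-D3(BJ)/def2-SVP in the gas phase stands at 54.9 kcal/mol above the complex of the two partners; C3-C6 is 1.89 Å long (bond order 0.74), H3-O1 is 0.98 Å long (0.80), C3-H3 is 1.89 Å long (0.03), C6-O1 is 1.96 Å long (0.22).

How do the four bonds share out the stretch? Two markers on the breaking side: C6-O1 reaches half of its change at 47% of the stretch of the path in which the bonds change, and C3-H3 reaches half of its change at 49% of that stretch. For the forming side, H3-O1 reaches half of its change at 54% of that stretch, and C3-C6 reaches half of its change at 56% of that stretch. At the saddle point itself the computed bond orders say that at the transition state, C3-H3 is further along than C3-C6.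

That leaves three verdicts. The blind forecast that the path would run in one stage holds: along the path the bonds change in one stage. The sequence: the forecast that C3-H3 would change before C3-C6 along the path has the numbers leaning its way: they put C3-H3 ahead, though not by enough on every measure for a firm call. As for the place of the top, the forecast that the transition state would be late does not hold: judged by how far the bond changes have come, the transition state is central.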